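The question is how high the barrier of the step `c1cc(/[CH:1]=[CH:2]/[CH2:3][N:6]=[N+:5]=[N-:8])ccn1>>c1cc([C@@H:1]([N:8]=[N+:5]=[N-:6])[CH:2]=[CH2:3])ccn1` is, and which number the words "the barrier" stand for.

In the reactant, C1 bears the pyridine ring and is joined by a double bond to C2. C3 is a methylene group next to C2, and it carries the azide group through N6, with N8 as the terminal nitrogen. In the product, C1 bears the pyridine ring, a hydrogen and the azide group, now attached through N8, while C2 and C3 make up a vinyl group. So N8-C1 forms and N6-C3 breaks, C2-C1 drops to a single bond, and C3-C2 rises to a double bond. As drawn, from left to right, this step is a [3,3]-sigmatropic shift of an allylic azide (Winstein rearrangement).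

How high does the saddle point between these two structures stand? What number does it take in each kind of energy? And where does the step finish relative to its start?

Unless something else is named, an energy here is an electronic energy at ωB97M-V/def2-TZVP on geometries from B3LYP-D3(BJ)/def2-SVP in the gas phase, and a barrier is counted from the reactant at its lowest located minimum. The bare electronic energy comes first, and the calculation gives the step a barrier of 28.4 kcal/mol in electronic energy above the reactant at its lowest located minimum at ωB97M-V/def2-TZVP//B3LYP-D3(BJ)/def2-SVP in the gas phase. The zero-point energy is next in line, and with it the step has a barrier of 27.0 kcal/mol in electronic energy with zero-point energy above the reactant at its lowest located minimum at ωB97M-V/def2-TZVP//B3LYP-D3(BJ)/def2-SVP in the gas phase. In the enthalpy, the saddle point stands at a barrier of 26.6 kcal/mol in enthalpy above the reactant at its lowest located minimum at ωB97M-V/def2-TZVP//B3LYP-D3(BJ)/def2-SVP in the gas phase. Free energy is the next kind, and here the step shows a barrier of 28.4 kcal/mol in free energy (harmonic, 1 atm) above the reactant at its lowest located minimum at ωB97M-V/def2-TZVP//B3LYP-D3(BJ)/def2-SVP in the gas phase. Treating the low modes after Grimme leaves the step with a barrier of 27.8 kcal/mol in free energy (low modes after Grimme, 1 atm) above the reactant at its lowest located minimum at ωB97M-V/def2-TZVP//B3LYP-D3(BJ)/def2-SVP in the gas phase.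

A standard state fixes the pressure or concentration at which each species is taken when a free energy is quoted. With the other standard state, the harmonic treatment carries a barrier of 28.4 kcal/mol in free energy (harmonic, 1 M) above the reactant at its lowest located minimum at ωB97M-V/def2-TZVP//B3LYP-D3(BJ)/def2-SVP in the gas phase. The Grimme treatment under that state carries a barrier of 27.8 kcal/mol in free energy (low modes after Grimme, 1 M) above the reactant at its lowest located minimum at ωB97M-V/def2-TZVP//B3LYP-D3(BJ)/def2-SVP in the gas phase.

That leaves the question of where the step leads. The step has a reaction energy in electronic energy between the minima at the two ends of the path at ωB97M-V/def2-TZVP//B3LYP-D3(BJ)/def2-SVP in the gas phase that comes to 2.3 kcal/mol. The path shows a reaction energy in electronic energy between the minima at the two ends of the path at B3LYP-D3(BJ)/def2-SVP in the gas phase that comes to 4.1 kcal/mol.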